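My step, as drawn: `c1ccc2oc(c(c(O)c2c1)[C@@H](c1cc(oc2c1cc(cc2)C)=O)[CH2:4])=O.C(OC)([CH:8]=[CH2:3])=O>>c1c(=O)oc2c(c1[C@@H]([CH2:4][CH2:3][CH:8]C(OC)=O)c1c(=O)oc3ccccc3c1O)cc(cc2)C`.

C4-C3 is the one bond I have to make. Nothing breaks. C3-C8 becomes single. The drawing shows an addition of a carbon radical to an alkene with an acceptor group.

Now the neighbours. On the substrate, C4 is a methylene carbon with a single carbon neighbour. That neighbour is a stereocentre carrying two fused ring systems. One ring system bears a hydroxy group, the other a methyl group. On the methyl acrylate, C3 is the bare methylene carbon of the alkene. C8 carries one hydrogen and the ester group. In the product, the unpaired electron stands on C8, right beside that ester group.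

So I have my questions. How far apart are C4 and C3 in the transition state? Does C3-C8 look like the double bond of the reactant there, or like the single bond of the product? What is the barrier? Where does the step finish?

I take the new bond. The optimised transition state has C4-C3 measuring 2.33 Å in the transition structure. The finished bond has C4-C3 at 1.54 Å at the end of the path.

Now the alkene bond. I line up its three pictures: a C3-C8 distance of 1.33 Å at the path's reactant end, a C3-C8 distance of 1.35 Å at the transition state and a C3-C8 distance of 1.48 Å at the product end of the path.

On to the energies. A neural network potential named OrbMol v2 supplied the coordinates and energies. I fix the convention: the scale is gas-phase free energy (1 atm, 298 K, low modes after Grimme), from the partners' complex.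

How high is the climb? The computation shows a 7.6 kcal/mol barrier. Just one starting conformer and arrangement of the partners was followed.

And the finish? The computed step has a reaction energy of -22.5 kcal/mol, from the first minimum to the last. The potential was trained to match ωB97M-V with def2-TZVPD. A hydrogen bond that is not drawn joins a hydroxyl hydrogen of the substrate to a carbonyl oxygen of the methyl acrylate at the start and at the saddle point.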